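`C[N:9]1[C:6](=O)[CH2:2][C@@H:1]1C`

A: Start with the ring in which the bonds change: N9, C6, C2 and C1, the ring of `C[N:9]1[C:6](=O)[CH2:2][C@@H:1]1C`. C6 carries the carbonyl oxygen, C2 is the methylene, C1 bears a methyl group and N9 another.

B: And the products?

A: `C/[N:9]=[CH:1]/C` and `O=[C:6]=[CH2:2]`. Two ring bonds on opposite sides go. C1-C2 breaks and N9-C6 breaks. The other two ring bonds stay and hold each fragment in one piece. C1-N9 rises to a double bond in the imine, and C2-C6 rises to a double bond in the ketene.

B: What does the saddle point look like?

A: At the saddle point the reacting atoms form a ring of four atoms. The saddle point and the minima on both sides of it were optimised at B3LYP-D3(BJ)/def2-SVP in the gas phase. Every other level is a single point on those same structures.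

B: Then two things are open. How high is the barrier for splitting the ring? And how does that number differ when the level changes while the structures stay as they are?

A: A convention before any energy: what follows is electronic energy at B3LYP-D3(BJ)/def2-SVP in the gas phase wherever nothing else is named, with each barrier counted from the minimum at the reactant end of the path.

B: Begin with the dispersion term, the step nearest to the geometry's own level.

A: There, at B3LYP-D3(BJ)/def2-SVP, in electronic energy, the D3(BJ) dispersion term moves the barrier, counted from the minimum at the reactant end of the path, by 0.7 kcal/mol, which counts as about the same.

B: Next the two levels with the other basis set, one after another.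

A: For the first of them, set against B3LYP-D3(BJ)/def2-SVP, M06-2X/def2-TZVP//B3LYP-D3(BJ)/def2-SVP raises the barrier, counted from the minimum at the reactant end of the path, by 2.5 kcal/mol, both in electronic energy in the gas phase.

B: And the second?

A: Here, set against B3LYP-D3(BJ)/def2-SVP, ωB97M-V/def2-TZVP//B3LYP-D3(BJ)/def2-SVP raises the barrier, counted from the minimum at the reactant end of the path, by 3.4 kcal/mol, both in electronic energy in the gas phase.

B: Those are differences. What are the barriers themselves, in the same order of levels?

A: For this ring opening, the barrier in electronic energy above the minimum at the reactant end of the path in the gas phase, always with the saddle point and the minima on both sides as optimised at B3LYP-D3(BJ)/def2-SVP, comes to 70.8 kcal/mol at B3LYP-D3(BJ)/def2-SVP, 71.5 kcal/mol at B3LYP/def2-SVP, 73.3 kcal/mol at M06-2X/def2-TZVP and 74.2 kcal/mol at ωB97M-V/def2-TZVP.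

B: What about the energy of the two fragments against the ring they came from? Take the geometry's own level to begin with.

A: The calculation finds a 34.3 kcal/mol reaction energy in electronic energy between the minima at the two ends of the path at B3LYP-D3(BJ)/def2-SVP in the gas phase.

B: Leaving out the dispersion term?

A: The single points give a 32.6 kcal/mol reaction energy in electronic energy between the minima at the two ends of the path at B3LYP/def2-SVP//B3LYP-D3(BJ)/def2-SVP in the gas phase.

B: And the remaining two levels?

A: One yields a 32.0 kcal/mol reaction energy in electronic energy between the minima at the two ends of the path at M06-2X/def2-TZVP//B3LYP-D3(BJ)/def2-SVP in the gas phase.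

B: The other?

A: It comes out with a 33.0 kcal/mol reaction energy in electronic energy between the minima at the two ends of the path at ωB97M-V/def2-TZVP//B3LYP-D3(BJ)/def2-SVP in the gas phase.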